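Start with the ring of six atoms at the saddle point, the ring in which the bonds change, and keep the reaction as drawn in front of you: `C[CH2:7][C@@H:5](C(F)(F)F)[O:1][C:2](C)=[O:4]>>C/[CH:7]=[CH:5]\C(F)(F)F.C[C:2](=[O:1])[OH:4]`. The step drawn here, read from left to right, is an ester pyrolysis (syn elimination of an acid from a carboxylic or carbonic ester).

What goes in? One molecule, `C[CH2:7][C@@H:5](C(F)(F)F)[O:1][C:2](C)=[O:4]`, an acetate ester. What comes out? Two molecules: the alkene `C/C=C\C(F)(F)F` and acetic acid, `CC(=O)O`.

Which atoms make up the ring? At the saddle point you can go round it from the hydrogen: H7, then O4, C2, O1, C5, C7, and back to H7.

Now take the ester group. C2 is its carbonyl carbon: it carries a methyl group, a double bond to O4 and a single bond to O1. O1 is the oxygen that links C2 to C5.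

What does C5 bear? Besides O1 it bears a hydrogen and the trifluoromethyl group, and it is joined to C7. As drawn, C5 is a stereocentre. The three fluorine atoms stand on a carbon bonded to C5, and that carbon is itself no reacting atom. And C7? It is the methylene carbon of the ethyl group: it bears a methyl group, a further hydrogen and H7.

Which bonds break? Two of them: H7-C7 and C5-O1. Which bond forms? One: H7-O4 is the new bond, so the hydrogen passes from carbon to the carbonyl oxygen.

Three further bonds change their order, and these neither form nor break. C7-C5 rises to a double bond: this is the double bond of the alkene, with a methyl group on C7 and the trifluoromethyl group on C5. O1-C2 rises to a double bond, and C2-O4 drops to a single bond.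

Look at what that means for the two oxygens. O1 starts as the linking oxygen of the ester and ends as the carbonyl oxygen of the acid. O4 starts as the carbonyl oxygen of the ester and ends as the hydroxyl oxygen, with the former H7 on it. C2 stays bonded to both oxygens and to its methyl group throughout the step.

How far a bond has come means the share that it has made of its change in Wiberg bond order between the path's two ends; energies are electronic, at B3LYP-D3(BJ)/def2-SVP, in the gas phase, counted from the minimum at the reactant end of the path. 51.1 kcal/mol is the barrier, +12.8 kcal/mol the reaction energy. The saddle point has H7-O4 at 1.29 Å (bond order 0.38), H7-C7 at 1.33 Å (bond order 0.44) and C5-O1 at 1.96 Å (bond order 0.38). On the mean the three forming and breaking bonds have come 54% of their way at the saddle point; the 208 steps of its class computed alike show a median of 53%, eight of ten between 50% and 55%: this step lies at the upper edge of that span, within a point of its end. Of these steps the half with a reaction energy of +8.8 kcal/mol or under has its saddle points at a median of 52%, the other half at 53%: within a point of each other: in this class the two halves do not part; this step is of the more uphill half. Over 154 classes computed alike the classes' saddle points lie at a median of 26% in the most downhill third of the classes, by their median reaction energies (-108.0 kcal/mol to -35.0 kcal/mol), of 39% in the middle third and of 51% in the third at the uphill end (-10.0 kcal/mol to +38.3 kcal/mol); this step's class, at +8.8 kcal/mol, stands in the last third; for related steps textbooks know this direction, the more downhill the earlier the saddle point, as the Hammond postulate. Eight of ten or more of the steps of this step's class keep within 3 points of its median; allow for as much on a next step of the class.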